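`O=[c:6]1[o:1][n:8][c:9](-[c:3]2ccc(-c3ccccc3F)cc2)[o:7]1`

Let us begin with the ring on the board, a five-membered ring of C6, O1, N8, C9 and O7. C6 carries an exocyclic oxygen and is bonded to both O1 and O7. N8 is bonded to O1 and C9, and C9 carries C3, a carbon of a benzene ring whose para carbon holds a phenyl ring with fluorine next to the link. Written out, the step on the board is `O=[c:6]1[o:1][n:8][c:9](-[c:3]2ccc(-c3ccccc3F)cc2)[o:7]1>>O=[C:6]=[O:1].Fc1ccccc1-c1cc[c:3]([N:8]=[C:9]=[O:7])cc1`.

As drawn, from left to right, this step is a loss of carbon dioxide from a dioxazolone to an isocyanate (the Lossen type).

From the drawing we read off what must change: C3-N8 forms; C3-C9, N8-O1 and C6-O7 break. C6 leaves with O1 and its exocyclic oxygen as carbon dioxide, and N8, C9 and O7 stay on the aryl ring as the isocyanate group.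

From the structures alone, what would one expect? The forecaster reasoned that N8-O1 would be the weakest link in the ring. It expected that bond to stretch first, with C3-C9 only beginning to lengthen. The forecaster argued that much of the energy gain from carbon dioxide loss would arrive after the transition state, so that state should be central. The forecaster pictured a plateau after the transition state, and that plateau would give a path in two stages. The forecaster reasoned that rings of this kind would need heating near or above the boiling point of common solvents, and it guessed the barrier from that.

Now we walk along the path and fix our terms. What follows is electronic energy at B3LYP-D3(BJ)/def2-SVP in the gas phase wherever nothing else is named, with each barrier counted from the minimum at the reactant end of the path. Bond orders are Wiberg bond orders in the IAO basis and charges are IAO charges.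

Let us put our finger on the ring bonds N8-O1 and C6-O7: at 26% of the stretch of the path in which the bonds change the electronic energy at B3LYP-D3(BJ)/def2-SVP in the gas phase is 39.3 kcal/mol above the minimum at the reactant end of the path, with C3-N8 at 2.23 Å (bond order 0.09), C3-C9 at 1.51 Å (0.91), N8-O1 at 1.80 Å (0.55), C6-O7 at 1.92 Å (0.38).

Where on the path does the transition state stand? The transition state lies at 34% of the stretch of the path in which the bonds change. The blind forecast that the transition state would be central holds: the four forming and breaking bonds have made 45% of their change in bond order at the transition state, on average: by that measure (under 40% early, over 60% late) it is central; where it lies on the way, in per cent of the stretch, is another measure.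

The climb to that transition state comes out as a barrier of 45.2 kcal/mol in electronic energy above the minimum at the reactant end of the path at ωB97M-V/def2-TZVP//B3LYP-D3(BJ)/def2-SVP in the gas phase. For the same climb the calculation also gives a barrier of 42.2 kcal/mol in electronic energy above the minimum at the reactant end of the path at B3LYP-D3(BJ)/def2-SVP in the gas phase. The blind forecast of 32.0 kcal/mol for the barrier in electronic energy above the minimum at the reactant end of the path at B3LYP-D3(BJ)/def2-SVP in the gas phase came out 10.2 kcal/mol too low.

Do these bonds change together, or one after the other? The blind forecast that N8-O1 would change before C3-C9 along the path holds: along the path C3-C9 lags behind N8-O1. Take the ring bonds C6-O7 and N8-O1: C6-O7 is half changed at 20% of the stretch of the path in which the bonds change, and N8-O1 is half changed at 28% of that stretch. So within the ring the guess that N8-O1 would stretch first does not hold: C6-O7 runs ahead of it. Then we read the pair at C3, C3-N8 and C3-C9: C3-N8 is half changed at 58% of that stretch, and C3-C9 is half changed at 60% of that stretch.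

As to the shape of the path, the blind forecast that the path would run in two stages does not hold: the path has a single stage.

Back to C3, with its neighbours N8 and C9: at 100% of the stretch of the path in which the bonds change the electronic energy at B3LYP-D3(BJ)/def2-SVP in the gas phase is 17.0 kcal/mol below the minimum at the reactant end of the path, with C3-N8 at 1.45 Å (bond order 0.93), C3-C9 at 2.05 Å (0.08), N8-O1 at 2.75 Å (0.00), C6-O7 at 2.56 Å (0.01).

At 100% of that stretch the path is not yet at its end: the energy there lies 28.6 kcal/mol above the minimum at the product end of the path. The calculation gives a reaction energy in electronic energy between the minima at the two ends of the path at B3LYP-D3(BJ)/def2-SVP in the gas phase that comes to -45.6 kcal/mol.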